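Start with what hangs on the reacting atoms. In `c1ccc([N-:2][N+:5]#[CH:6])cc1` a phenyl ring sits on N2, N5 links N2 to C6, and C6 carries one hydrogen. In `C[C:3]#[C:8]C(F)F` a methyl group sits on C3 and a difluoromethyl group sits on C8, with the triple bond between those two carbons. The step as drawn is `c1ccc([N-:2][N+:5]#[CH:6])cc1.C[C:3]#[C:8]C(F)F>>C[c:3]1[n:2](-c2ccccc2)[n:5][cH:6][c:8]1C(F)F`. The step drawn here, read from left to right, is a 1,3-dipolar cycloaddition of a nitrile imine to an alkyne. Two bonds must form, N2-C3 and C6-C8, so a five-membered ring closes. The finished ring holds N2, N5, C6, C8 and C3, with the phenyl ring on N2, the methyl group on C3 and the difluoromethyl group on C8.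

From the structures one would expect the frontier orbitals of a reactive dipole and a polarised alkyne to lie close in energy. The forecaster reasoned that the phenyl group on N2 would temper the dipole somewhat. It also reasoned that an internal alkyne would push the barrier up. Counting from the complex should add a bit more. The forecaster expected the step to release energy, since two pi bonds would be traded for two sigma bonds and the new ring would gain stabilisation.

To put a number on the climb, unless something else is named, an energy here is an electronic energy at ωB97M-V/def2-TZVP on geometries from B3LYP-D3(BJ)/def2-SVP in the gas phase and a barrier is counted from the complex of the two partners. For this saddle point the calculation gives a barrier that comes to 10.5 kcal/mol in electronic energy above the complex of the two partners at ωB97M-V/def2-TZVP//B3LYP-D3(BJ)/def2-SVP in the gas phase. For the climb, the blind forecast of 14.0 kcal/mol for the barrier in electronic energy above the complex of the two partners at ωB97M-V/def2-TZVP//B3LYP-D3(BJ)/def2-SVP in the gas phase came out 3.5 kcal/mol too high.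

Zero-point energy brings a barrier that comes to 10.8 kcal/mol in electronic energy with zero-point energy above the complex of the two partners at ωB97M-V/def2-TZVP//B3LYP-D3(BJ)/def2-SVP in the gas phase. Enthalpy brings a barrier that comes to 9.8 kcal/mol in enthalpy above the complex of the two partners at ωB97M-V/def2-TZVP//B3LYP-D3(BJ)/def2-SVP in the gas phase. Free energy then gives a barrier that comes to 13.9 kcal/mol in free energy (harmonic, 1 atm) above the complex of the two partners at ωB97M-V/def2-TZVP//B3LYP-D3(BJ)/def2-SVP in the gas phase. Handling the low modes after Grimme gives a barrier that comes to 12.6 kcal/mol in free energy (low modes after Grimme, 1 atm) above the complex of the two partners at ωB97M-V/def2-TZVP//B3LYP-D3(BJ)/def2-SVP in the gas phase. The standard state is the reference concentration or pressure at which each species is counted when a free energy is quoted for a reaction of dissolved species. On the molar reference the harmonic treatment gives a barrier that comes to 13.9 kcal/mol in free energy (harmonic, 1 M) above the complex of the two partners at ωB97M-V/def2-TZVP//B3LYP-D3(BJ)/def2-SVP in the gas phase. The Grimme treatment on that reference gives a barrier that comes to 12.6 kcal/mol in free energy (low modes after Grimme, 1 M) above the complex of the two partners at ωB97M-V/def2-TZVP//B3LYP-D3(BJ)/def2-SVP in the gas phase.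

Now keep the geometries and change the method. On the geometries optimised at B3LYP-D3(BJ)/def2-SVP, the saddle point's and those of the minima on both sides, the barrier in electronic energy above the complex of the two partners in the gas phase comes to 8.4 kcal/mol at B3LYP-D3(BJ)/def2-SVP, 7.8 kcal/mol at PBE0-D3(BJ)/def2-SVP, 8.4 kcal/mol at PBE0-D3(BJ)/def2-TZVP, 10.9 kcal/mol at ωB97X-D/6-311+G(d,p) and 10.5 kcal/mol at ωB97M-V/def2-TZVP. Each of the other methods can then be set beside the one that made the geometries. The first pair runs this way: set against B3LYP-D3(BJ)/def2-SVP, PBE0-D3(BJ)/def2-SVP//B3LYP-D3(BJ)/def2-SVP moves the barrier, counted from the complex of the two partners, by 0.6 kcal/mol: the two values count as about the same; both barriers are in electronic energy in the gas phase. With the same functional on the other basis set, set against B3LYP-D3(BJ)/def2-SVP, PBE0-D3(BJ)/def2-TZVP//B3LYP-D3(BJ)/def2-SVP moves the barrier, counted from the complex of the two partners, by 0.0 kcal/mol: the two values count as about the same; both barriers are in electronic energy in the gas phase. For the remaining pair here, set against B3LYP-D3(BJ)/def2-SVP, ωB97X-D/6-311+G(d,p)//B3LYP-D3(BJ)/def2-SVP raises the barrier, counted from the complex of the two partners, by 2.5 kcal/mol; both barriers are in electronic energy in the gas phase.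

Solvent comes last, with two continuum models for each of two solvents. As for the first of these, going from the gas phase to a conductor-like polarizable continuum model of acetonitrile at B3LYP-D3(BJ)/def2-SVP, in electronic energy, moves the barrier, counted from the complex of the two partners, by 1.0 kcal/mol: the two values count as about the same. Under the other model of that solvent, going from the gas phase to the SMD (solvation model based on density) continuum model of acetonitrile at B3LYP-D3(BJ)/def2-SVP, in electronic energy, raises the barrier, counted from the complex of the two partners, by 1.2 kcal/mol. The second solvent comes next, and going from the gas phase to a conductor-like polarizable continuum model of toluene at B3LYP-D3(BJ)/def2-SVP, in electronic energy, moves the barrier, counted from the complex of the two partners, by 0.5 kcal/mol: the two values count as about the same. Its other model completes the set: going from the gas phase to the SMD (solvation model based on density) continuum model of toluene at B3LYP-D3(BJ)/def2-SVP, in electronic energy, moves the barrier, counted from the complex of the two partners, by 0.7 kcal/mol: the two values count as about the same.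

The closed ring is where the step leads. The step ends with a reaction energy that comes to -106.5 kcal/mol in electronic energy between the minima at the two ends of the path at ωB97M-V/def2-TZVP//B3LYP-D3(BJ)/def2-SVP in the gas phase. The geometry method returns a reaction energy that comes to -102.2 kcal/mol in electronic energy between the minima at the two ends of the path at B3LYP-D3(BJ)/def2-SVP in the gas phase. The blind forecast of -78.0 kcal/mol for the reaction energy in electronic energy between the minima at the two ends of the path at ωB97M-V/def2-TZVP//B3LYP-D3(BJ)/def2-SVP in the gas phase came out 28.5 kcal/mol too high.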